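What happens to this cycloaddition when the fluoro group on the aldehyde is replaced by a dimethylcarbamoyl group?

Let us start with that one change, as nothing else differs. The fluoro member uses the aldehyde `O=CCF`, and the dimethylcarbamoyl member uses the aldehyde `CN(C)C(=O)CC=O`. Both meet the same methoxyfuran, `COc1ccoc1`.

Now take the whole step, written out for the dimethylcarbamoyl member with its reacting atoms labelled: `CO[c:7]1[cH:5][cH:8]o[cH:3]1.CN(C)C(=O)C[CH:6]=[O:9]>>CO[C:7]1=[CH:5][C@@H:8]2O[C@H:3]1[C@H:6](CC(=O)N(C)C)[O:9]2`. Read the labels slowly. C3 and C8 are the two ring carbons bonded to the furan oxygen, C7 carries the methoxy group, and C5 is the ring carbon between C7 and C8. C6 is the aldehyde carbon and O9 is its oxygen. Two bonds form: C3-C6 and C8-O9. In the drawn product, C6-O9 drops to a single bond, C3-C7 and C5-C8 each drop to a single bond, and C7-C5 rises to a double bond.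

Where does the varied group sit? It stands on the methylene carbon bonded to C6. That places it next to an atom that gains a bond, and the group itself is on none of the reacting atoms.

This leaves three questions. Does a group in that position alter the barrier? Does it alter the balance between the two new bonds? Does it alter where the step ends?

Begin with the barrier, and with what the energies mean: here the level is ωB97M-V/def2-TZVP//B3LYP-D3(BJ)/def2-SVP in the gas phase, energies are told in electronic energy and a barrier is measured from the separated molecules, save where something else is named. The members are compared by their endo transition states, and the exo ones are left out. In the calculation, going from the fluoro member to the dimethylcarbamoyl member raises the barrier in electronic energy above the separated molecules at ωB97M-V/def2-TZVP//B3LYP-D3(BJ)/def2-SVP in the gas phase by 1.3 kcal/mol, from 15.9 kcal/mol to 17.2 kcal/mol.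

Next, look at each transition state, with one convention in hand: bond orders are Wiberg bond orders in the IAO basis, at B3LYP-D3(BJ)/def2-SVP. The varied group stands next to C6. The bond to ask about next is therefore C3-C6, and then C8-O9 at the other end of the furan. Which of these two has come further in each member? C3-C6 is further along than C8-O9 at the transition state of the fluoro member, and at the transition state of the dimethylcarbamoyl member, C3-C6 is further along than C8-O9.

How much of each change has been made, and how evenly is it shared between the two bonds? The two members are about the same in the mean share of their change in bond order that the two forming bonds have made, the share of its change in bond order that C3-C6 has made, the share of its change in bond order that C8-O9 has made and the synchronicity, all at the transition state. And where along the path does the saddle point stand? Here, the transition state is central in both members.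

Now for the end of the step, with each product set against its own separated molecules: the reaction energy in electronic energy between the separate, relaxed molecules of the two sides at ωB97M-V/def2-TZVP//B3LYP-D3(BJ)/def2-SVP in the gas phase for the dimethylcarbamoyl member, -5.3 kcal/mol, is higher than that for the fluoro member, -6.9 kcal/mol.

For you to weigh against the first pair of barriers, the barrier in electronic energy above the separated molecules at B3LYP-D3(BJ)/def2-SVP in the gas phase for the dimethylcarbamoyl member, 15.2 kcal/mol, is higher than that for the fluoro member, 12.6 kcal/mol.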